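The question is which bonds change in the step `COC(=O)c1ccc(/[CH:7]=[CH:1]/[CH2:9][O:8][C:6]#[N:2])cc1>>COC(=O)c1ccc([C@@H:7]([CH:1]=[CH2:9])[N:2]=[C:6]=[O:8])cc1`, and how high its barrier is.

Start with the groups on the reacting atoms. C7 carries one hydrogen and an aryl ring, and that ring holds a methyl ester group at the position para to C7. C7 is joined by a double bond to C1, which carries one hydrogen and leads on to the methylene carbon C9. C9 bears the oxygen O8, and O8 links it to the cyano group, whose carbon is C6 and whose nitrogen is N2. Read along the chain, the reactant runs C7, C1, C9, O8, C6, N2: six atoms in a row, with a carbon-carbon double bond at one end and a carbon-nitrogen triple bond at the other.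

The two ends of that chain, C7 and N2, are the atoms joined in the product. There C7 carries the aryl ring, its hydrogen, the nitrogen N2 and a vinyl group made of C1 and C9, and it is drawn as a stereocentre. O8 has left C9 and stands on C6 alone, and N2, C6 and O8 make up an isocyanate group. The methyl ester group and the aryl ring stand unchanged on both sides.

Bond by bond, N2-C7 forms and O8-C9 breaks: one bond forms and one breaks. Four further bonds change their order. C1-C7 drops to a single bond and C9-C1 rises to a double bond, which places the alkene at the far end of the three-carbon unit. C6-O8 rises to a double bond, and N2-C6 goes from a triple to a double bond. At the saddle point the reacting atoms form a ring of six atoms: C7, C1, C9, O8, C6 and N2.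

Each number in a solvent rests on single points at the gas-phase geometries, in electronic energy at B3LYP-D3(BJ)/def2-SVP, and is set against the gas phase; the barrier is counted from the minimum at the reactant end of the path; up to 0.5 kcal/mol counts as about the same. The calculation finds a barrier of 13.5 kcal/mol in the gas phase. With the conductor-like model, acetonitrile lowers the barrier by 1.6 kcal/mol; toluene lowers it by 0.8 kcal/mol. With SMD, acetonitrile lowers the barrier by 1.9 kcal/mol; toluene lowers it by 0.9 kcal/mol. For each solvent the two continuum models, the conductor-like one and SMD, give barriers within 0.5 kcal/mol of each other. Charges are IAO charges. The labelled atoms are the six chain atoms C7, C1, C9, O8, C6 and N2 as drawn, where N2-C7 forms, O8-C9 breaks, C6-O8 and C9-C1 rise to double bonds, C1-C7 drops to a single bond and N2-C6 goes from a triple to a double bond. The labelled atoms bear 0.24 e more charge, whatever its sign, at the transition state than at the reactant end of the path. Of every 100 of the 2,962 steps computed alike whose labelled atoms bear over 0.10 e more charge, signs aside, at the transition state, acetonitrile in the conductor-like model lowers the barrier in 71, leaves it about the same in 20 and raises it in 9: this step is one of the 71 with the lower barrier; in SMD acetonitrile lowers this step's barrier.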